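In `[CH2:5]=[CH2:4].C[CH:8](N)[CH:6](N)O>>[CH3:4][CH3:5].C/[C:8](N)=[C:6](\N)O`, which bonds change, and how far does the barrier of this step depend on the kind of calculation?

Two bonds have to be made, C4-H6 and C5-H8, and two have to be broken, C6-H6 and C8-H8. A class means here the same pattern of bonds that form, break or change their order, between the same elements; its members are steps of two public data sets, computed anew.

Take the two molecules in turn. One is ethene: two methylene carbons, C4 and C5, joined by a double bond, with nothing on them but hydrogen. The other is an open chain of three carbons, and neither molecule carries a charge. In that chain, C8 bears a methyl group, an amino group and H8, and it is joined by a single bond to C6. C6 bears an amino group, a hydroxyl group and H6. The two hydrogens that travel therefore sit on neighbouring carbons, with C6-C8 as the bond between them.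

H6 leaves C6 and goes to C4, and H8 leaves C8 and goes to C5. Both hydrogens pass between the two molecules in the same step. At the saddle point the reacting atoms form a ring of six atoms, which run C6, H6, C4, C5, H8, C8 and back to C6. The methyl group, the two amino groups and the hydroxyl group take no part in the bond changes as drawn.

Ethene becomes ethane: C4-C5 drops to a single bond, and C4 and C5 each bear one new hydrogen. In the other product C6-C8 rises to a double bond. C6 now bears the amino and hydroxyl groups on that double bond, and C8 bears the methyl and amino groups. As drawn, the methyl group on C8 and the amino group on C6 lie on the same side of it.

On geometries from B3LYP-D3(BJ)/def2-SVP throughout: electronic energies in the gas phase, with barriers from the separated molecules.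

From M06-2X/def2-TZVP to ωB97M-V/def2-TZVP this step's barrier goes from 51.7 kcal/mol to 51.9 kcal/mol: by +0.2 kcal/mol.

Over 71 steps of the class, computed alike, that change has a median of +0.4 kcal/mol; its middle eight tenths run from -0.2 kcal/mol to +1.1 kcal/mol: this step lies inside that span.

A small median move, +0.4 kcal/mol: what counts on a next step of this class computed alike is the allowance, 0.7 kcal/mol around the barrier at M06-2X/def2-TZVP with the median added: it held in eight of ten or more of these steps.

This step's own sum, 52.1 kcal/mol, misses its barrier at ωB97M-V/def2-TZVP by 0.2 kcal/mol: within the allowance; taken as it is, the barrier at M06-2X/def2-TZVP misses that at ωB97M-V/def2-TZVP by 0.2 kcal/mol; this step is one of the 71 steps counted.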